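`[CH2:1]=[O+:7][O-:4].C1CC1[CH:8]=[CH2:3]>>C1CC1[C@H:8]1[O:4][O:7][CH2:1][CH2:3]1`

`[CH2:1]=[O+:7][O-:4].c1cc([CH:8]=[CH2:3])ccn1>>c1cc([C@H:8]2[O:4][O:7][CH2:1][CH2:3]2)ccn1`

One class holds both reactions shown: taken from left to right as drawn, either one is a 1,3-dipolar cycloaddition of a carbonyl oxide to an alkene.

Common to the cyclopropyl member and the 4-pyridyl member is the carbonyl oxide on the left-hand side, a chain of three atoms in which C1 carries a double bond to O7, O7 a formal positive charge, and the terminal O4 a formal negative charge. The other molecule on the left-hand side is, in each member, an alkene: C3 is a terminal methylene carbon, doubly bonded to C8, and C8 carries one hydrogen and the substituent. The right-hand side of each reaction is one neutral molecule with a five-membered ring, which runs from C1 through C3, C8, O4 and O7 back to C1. Two bonds form in both members: C1-C3 and O4-C8. C1-O7 drops to a single bond, C3-C8 drops to a single bond, and the two formal charges are gone. The one group changed is the substituent on C8: a cyclopropyl ring in the cyclopropyl member, a pyridine ring joined through its carbon opposite the nitrogen in the 4-pyridyl member. On each side this group is bonded directly to C8, an atom whose bonds change: the alkene carbon on the left-hand side, the ring carbon bonded to O4 and C3 on the right-hand side.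

Right-hand side less left-hand side, taken between the separate, relaxed molecules of the two sides: that is either member's reaction energy; what is compared throughout is the reaction energy at B3LYP-D3(BJ)/def2-SVP in the gas phase; lower means more negative or less positive, and a lower member is named only where the two differ by more than 1.0 kcal/mol; the same structures, optimised at B3LYP-D3(BJ)/def2-SVP, are used for both kinds of energy, and the harmonic frequencies come from that level; the zero-point-corrected energy of a molecule is its electronic energy together with what its harmonic vibrations hold at absolute zero. The cyclopropyl member's reaction energy in electronic energy amounts to -68.2 kcal/mol, the 4-pyridyl member's to -66.0 kcal/mol: the cyclopropyl member is lower in reaction energy by 2.2 kcal/mol. The cyclopropyl member has a reaction energy of -62.7 kcal/mol in the zero-point-corrected energy, the 4-pyridyl member one of -60.9 kcal/mol; the cyclopropyl member's reaction energy is the lower of the two, by 1.8 kcal/mol. The difference, the 4-pyridyl member's reaction energy less the cyclopropyl member's, is itself a reaction energy: that of a formal exchange, the 4-pyridyl member's reaction run forwards and the cyclopropyl member's run backwards. The shifts from electronic energy to the zero-point-corrected energy are +5.5 kcal/mol (the cyclopropyl member) and +5.1 kcal/mol (the 4-pyridyl member); the difference between the two changes by 0.4 kcal/mol, from +2.2 kcal/mol to +1.8 kcal/mol. For this class the count runs over 196 pairs, which draw on 175 reactions: the median shift of a reaction energy is 5.2 kcal/mol in size, the median change of a difference 0.2 kcal/mol; eight in ten differences change by 0.4 kcal/mol or less; a lower member can be named in electronic energy in 136 pairs: in the zero-point-corrected energy the same member is lower in 130, the other in none, and the call is too close in 6; this pair is one of the pairs counted for the class. For one more pair from the class, no correction is applied: the difference in electronic energy is taken over in the zero-point-corrected energy, and eight times out of ten that misses by 0.4 kcal/mol or less; the ranking is kept in 130 of 136 ranked pairs; a difference changes by 0.2 kcal/mol in the median, a reaction energy on its own shifts by 5.2 kcal/mol: at least twice as much; the counts compare one setting with the other and give no verdict on the harmonic treatment. This pair's own difference changes by 0.4 kcal/mol between the two settings, within the rule's 0.4 kcal/mol; and the cyclopropyl member keeps the lower reaction energy from electronic energy to the zero-point-corrected energy.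

How often such an estimate holds was counted on some computed cases of the class; for further cases it may hold less often.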